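Student: When the thiolate meets the bromoester, what happens along the path, and where does the top of the climb lie?

Tutor: Let us start at the reactant end, with both molecules still as drawn. One is `CC(C)(C)[S-:9]`, a sulfur atom S9 that carries the formal negative charge and is bonded to a tert-butyl carbon. The other is `COC(=O)[CH2:8][Br:4]`, a methyl ester whose carbonyl carbon is joined to the methylene carbon C8, and C8 in turn holds the bromine Br4. Now look at the products, `COC(=O)[CH2:8][S:9]C(C)(C)C` and `[Br-:4]`. The sulfur is attached to C8, the bromine has left as a bromide ion, and the formal charge has moved from S9 to Br4. The ester group and the tert-butyl group are drawn the same on both sides. So there are two bonds to keep an eye on: S9-C8 forms and C8-Br4 breaks.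

That leaves several things open. How many stages does the path have? Where on it does the transition state lie? How high is the barrier? And at which place does each of the two bonds reach the midpoint of its change?

Two conventions are needed to read what comes. For the electronic measures, the charges are IAO charges and the bond orders are of Wiberg's kind, in the IAO basis. For the energies, barriers are counted from the complex of the two partners; the geometries were optimised in that medium too; unless something else is named they are given in electronic energy, in a conductor-like polarizable continuum model of acetonitrile, at B3LYP-D3(BJ)/ma-def2-SVP (with p functions on hydrogen).

Take a point close to the reactant end and look at how S9 stands to C8 and at what the link from C8 to bromine is like there: at 2% of the stretch of the path in which the bonds change the electronic energy at B3LYP-D3(BJ)/ma-def2-SVP (with p functions on hydrogen) in a conductor-like polarizable continuum model of acetonitrile is 0.5 kcal/mol above the complex of the two partners, with S9-C8 at 3.00 Å (bond order 0.09), C8-Br4 at 2.05 Å (0.84).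

As for the shape of the whole route, the path has a single stage. Next comes the question of the summit. In the calculation, the transition state lies at 27% of the stretch of the path in which the bonds change, and judged by how far the bond changes have come, the transition state is early. It is worth looking at the molecule at that very place, with an eye on the same two distances and bond orders: at 27% of the stretch of the path in which the bonds change the electronic energy at B3LYP-D3(BJ)/ma-def2-SVP (with p functions on hydrogen) in a conductor-like polarizable continuum model of acetonitrile is 1.3 kcal/mol above the complex of the two partners, with S9-C8 at 2.76 Å (bond order 0.24), C8-Br4 at 2.24 Å (0.64).

Stated as a barrier, the optimised structures yield a barrier in electronic energy above the complex of the two partners at B3LYP-D3(BJ)/ma-def2-SVP (with p functions on hydrogen) in a conductor-like polarizable continuum model of acetonitrile that comes to 1.3 kcal/mol. A second energy evaluation on the same geometries yields a barrier in electronic energy above the complex of the two partners at ωB97M-V/def2-TZVP//B3LYP-D3(BJ)/ma-def2-SVP (with p functions on hydrogen) in a conductor-like polarizable continuum model of acetonitrile that comes to 6.0 kcal/mol.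

Now to the midpoints of the two bond changes. For the bond to sulfur, S9-C8 reaches half of its change at 52% of the stretch of the path in which the bonds change. For the bond to bromine, C8-Br4 reaches half of its change at 41% of that stretch.

What remains is the product end. Look there at how close S9 has come to C8, at what is left between C8 and Br4, and at where the energy stands: at 98% of the stretch of the path in which the bonds change the electronic energy at B3LYP-D3(BJ)/ma-def2-SVP (with p functions on hydrogen) in a conductor-like polarizable continuum model of acetonitrile is 28.7 kcal/mol below the complex of the two partners, with S9-C8 at 1.99 Å (bond order 0.91), C8-Br4 at 2.96 Å (0.04).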